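What sits on the atoms that are going to react? The step as drawn is `[CH:5]#[N+:2][NH-:4].CCO[C:7]1=[CH:6]CCCC1>>CCO[C@@:7]12CCCC[C@@H:6]1[CH:5]=[N:2][NH:4]2`. C5 is a carbon with one hydrogen, joined by a triple bond to N2, which bears a formal positive charge. N4 stands next to N2 and carries one hydrogen and a formal negative charge. In the other molecule, C7 carries the ethoxy group and C6 carries one hydrogen; both belong to a ring of six carbons, and they are joined by its double bond.

As drawn, from left to right, this step is a 1,3-dipolar cycloaddition of a nitrile imine to an alkene.

What has to happen between the drawn sides? C5-C6 and N4-C7 form as new bonds, C5-N2 drops to a double bond, and C6-C7 drops to a single bond. At the saddle point the reacting atoms form a ring of five atoms. The saddle point and the minima on both sides were optimised at B3LYP-D3(BJ)/def2-SVP in the gas phase, and every other level named here is a single point on those structures.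

A sceptic now has three questions. How high is the barrier at the level of the geometry? What do the other levels give for the same saddle point? And how far does each of them stand from the first number? The convention comes before any energy: the level is B3LYP-D3(BJ)/def2-SVP in the gas phase, the energies are given in electronic energy and a barrier is counted from the separated molecules, unless something else is named.

For the level of the geometry, the calculation gives a barrier of 8.0 kcal/mol in electronic energy above the separated molecules at B3LYP-D3(BJ)/def2-SVP in the gas phase. The first single point brings a barrier of 16.9 kcal/mol in electronic energy above the separated molecules at B3LYP/def2-SVP//B3LYP-D3(BJ)/def2-SVP in the gas phase. The second brings a barrier of 15.2 kcal/mol in electronic energy above the separated molecules at B3LYP/6-31G(d)//B3LYP-D3(BJ)/def2-SVP in the gas phase. Next comes a barrier of 14.1 kcal/mol in electronic energy above the separated molecules at ωB97X-D/def2-TZVP//B3LYP-D3(BJ)/def2-SVP in the gas phase. The last single point brings a barrier of 12.9 kcal/mol in electronic energy above the separated molecules at ωB97M-V/def2-TZVP//B3LYP-D3(BJ)/def2-SVP in the gas phase.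

What about the two ends of the step, the separated molecules and the product? The level of the geometry has a reaction energy that comes to -61.9 kcal/mol in electronic energy between the separate, relaxed molecules of the two sides at B3LYP-D3(BJ)/def2-SVP in the gas phase. The single points, in the same order, begin with a reaction energy that comes to -53.8 kcal/mol in electronic energy between the separate, relaxed molecules of the two sides at B3LYP/def2-SVP//B3LYP-D3(BJ)/def2-SVP in the gas phase. Then comes a reaction energy that comes to -55.4 kcal/mol in electronic energy between the separate, relaxed molecules of the two sides at B3LYP/6-31G(d)//B3LYP-D3(BJ)/def2-SVP in the gas phase. The third is a reaction energy that comes to -64.4 kcal/mol in electronic energy between the separate, relaxed molecules of the two sides at ωB97X-D/def2-TZVP//B3LYP-D3(BJ)/def2-SVP in the gas phase. The last is a reaction energy that comes to -68.0 kcal/mol in electronic energy between the separate, relaxed molecules of the two sides at ωB97M-V/def2-TZVP//B3LYP-D3(BJ)/def2-SVP in the gas phase.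

How far, then, does each barrier stand from the one at the level of the geometry? Taking the single points in the same order, with B3LYP-D3(BJ)/def2-SVP as the reference, B3LYP/def2-SVP//B3LYP-D3(BJ)/def2-SVP gives a barrier, counted from the separated molecules, that is 8.9 kcal/mol higher, in electronic energy in the gas phase. For the second, with B3LYP-D3(BJ)/def2-SVP as the reference, B3LYP/6-31G(d)//B3LYP-D3(BJ)/def2-SVP gives a barrier, counted from the separated molecules, that is 7.2 kcal/mol higher, in electronic energy in the gas phase. For the third, with B3LYP-D3(BJ)/def2-SVP as the reference, ωB97X-D/def2-TZVP//B3LYP-D3(BJ)/def2-SVP gives a barrier, counted from the separated molecules, that is 6.1 kcal/mol higher, in electronic energy in the gas phase. And for the last, with B3LYP-D3(BJ)/def2-SVP as the reference, ωB97M-V/def2-TZVP//B3LYP-D3(BJ)/def2-SVP gives a barrier, counted from the separated molecules, that is 4.9 kcal/mol higher, in electronic energy in the gas phase.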